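`Fc1ccc(/[CH:2]=[S+:1]/[O-:7])cc1.CS[CH:9]=[CH2:8]`

Start with the drawing on the left. C2 carries one hydrogen and a benzene ring with a fluorine para to the point of attachment, and C2 is double-bonded to S1. S1 carries O7, and as drawn S1 has the plus charge and O7 the minus charge. The reacting ends of this chain are C2 and O7. The partner is a small alkene: C9 carries a methylthio group and one hydrogen, and C8 is a bare methylene end. The reaction as drawn is `Fc1ccc(/[CH:2]=[S+:1]/[O-:7])cc1.CS[CH:9]=[CH2:8]>>CS[C@@H:9]1[C@H:2](c2ccc(F)cc2)[S:1][O:7][CH2:8]1`.

The step drawn here, read from left to right, is a 1,3-dipolar cycloaddition of a sulfine (a thiocarbonyl oxide) to an alkene.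

Two bonds form, C2-C9 and O7-C8. C2 goes to the alkene carbon with the sulfur group on it, and O7 goes to the methylene end. C2-S1 drops to a single bond, and C9-C8 drops to a single bond as well. Nothing leaves: every atom on the left turns up on the right. The fluorine and the methyl on sulfur take no part in the bonds that change. On the right stands a five-membered ring with sulfur and oxygen side by side, and the aryl ring and the methylthio group stand on neighbouring ring carbons. In the drawn product O7 stays on S1, S1 keeps C2 as its other neighbour, and C2 and C9 are both stereocentres. The path followed here is the endo one.

What follows is electronic energy at B3LYP-D3(BJ)/def2-SVP in the gas phase wherever nothing else is named, with each barrier counted from the complex of the two partners. The bond orders are of Wiberg's kind, in the IAO basis and the charges are IAO charges.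

Look at the gaps C2-C9 and O7-C8, and at the energy that goes with them: at 2% of the stretch of the path in which the bonds change the electronic energy at B3LYP-D3(BJ)/def2-SVP in the gas phase is 5.0 kcal/mol above the complex of the two partners, with C2-C9 at 2.80 Å (bond order 0.04), O7-C8 at 2.52 Å (0.07).

Where does the transition state lie? The transition state comes at 48% of the stretch of the path in which the bonds change. Judged by how far the bond changes have come, the transition state is early. The path has a single stage.

How high is the transition state? The climb comes out as a 15.7 kcal/mol barrier in electronic energy above the complex of the two partners at B3LYP-D3(BJ)/def2-SVP in the gas phase. Beside it stands a 24.3 kcal/mol barrier in electronic energy above the complex of the two partners at ωB97M-V/def2-TZVP//B3LYP-D3(BJ)/def2-SVP in the gas phase.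

Where do the atoms C2, C9, O7 and C8 stand on the far side of the transition state? At 75% of the stretch of the path in which the bonds change the electronic energy at B3LYP-D3(BJ)/def2-SVP in the gas phase is 1.3 kcal/mol above the complex of the two partners, with C2-C9 at 2.07 Å (bond order 0.66), O7-C8 at 1.64 Å (0.82). The point at 75% of that stretch is not the path's end: its energy stands 30.9 kcal/mol above the minimum at the product end of the path. Over the step the calculation finds a -29.6 kcal/mol reaction energy in electronic energy between the minima at the two ends of the path at B3LYP-D3(BJ)/def2-SVP in the gas phase.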